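`CSc1ccc([N:9]=[N+:1]=[N-:2])cc1.C1[CH:6]=[CH:8]1`

Bonds to make: N9-C6 and N2-C8. Nothing is cut outright; C6-C8 drops to a single bond, and N9-N1 drops to a single bond as well. N1-N2 is drawn double on both sides of the arrow.

The reaction as drawn, labels on: `CSc1ccc([N:9]=[N+:1]=[N-:2])cc1.C1[CH:6]=[CH:8]1>>CSc1ccc([N:9]2[N:1]=[N:2][C@@H:8]3C[C@H:6]23)cc1`

Left side first. The azide `CSc1ccc([N:9]=[N+:1]=[N-:2])cc1` is a chain of three nitrogens, N9, N1 and N2, with N9 on the benzene ring, a formal plus on N1 and a formal minus on N2. A methylthio group stands para to N9 on that ring. The partner `[CH:8]1=[CH:6]C1` is a three-membered carbon ring: C6 and C8 are its two doubly bonded carbons, each carrying one hydrogen, and both are tied to the same methylene carbon.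

Right side. The product `CSc1ccc([N:9]2[N:1]=[N:2][C@@H:8]3C[C@@H:6]32)cc1` carries no formal charges. It holds a five-membered ring fused to a three-membered ring. Going round the new ring: N9, N1, N2, C8, C6, and back to N9. N1 takes no new bond and stays between N9 and N2. The benzene ring stays on N9, and the methylene carbon still bridges C6 and C8.

The step drawn here, read from left to right, is a 1,3-dipolar cycloaddition of an azide to an alkene.

Conventions, written down once. The setting, unless another is named: electronic energy, B3LYP-D3(BJ)/def2-SVP, the gas phase, with a barrier measured from the complex of the two partners. Bond orders are Wiberg bond orders in the IAO basis.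

Along the path the bonds change in one stage. Atoms to watch: N9 and C6, N2 and C8, the two pairs that end up bonded. On the computed path, once 24% of the stretch of the path in which the bonds change lies behind, the electronic energy at B3LYP-D3(BJ)/def2-SVP in the gas phase has come to 13.3 kcal/mol above the complex of the two partners; N9-C6 measures 2.32 Å (bond order 0.17), N2-C8 measures 2.35 Å (0.18).

Where does the transition state lie on that stretch? According to the calculation, 33% of the stretch of the path in which the bonds change lies before the transition state.

How high is the climb to it? The calculation gives a 14.1 kcal/mol barrier at B3LYP-D3(BJ)/def2-SVP in the gas phase, in electronic energy, above the complex of the two partners. Beside it stands an 18.3 kcal/mol barrier at ωB97M-V/def2-TZVP//B3LYP-D3(BJ)/def2-SVP in the gas phase, in electronic energy, above the complex of the two partners.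

And how far have the forming bonds come at that saddle point? At the transition state the two forming bonds stand, on average, at 25% of their change in bond order; under 40% counts as early and over 60% as late, so it is early; the per cent of the stretch measures something else, the place on the way.

Same two pairs again, N9 with C6 and N2 with C8. The computed profile says that once 49% of the stretch of the path in which the bonds change lies behind, the electronic energy at B3LYP-D3(BJ)/def2-SVP in the gas phase has come to 10.6 kcal/mol above the complex of the two partners; N9-C6 measures 2.09 Å (bond order 0.44), N2-C8 measures 2.03 Å (0.51).

By the calculation, the point at 49% of that stretch is not the path's end: its energy stands 59.3 kcal/mol above the minimum at the product end of the path. For the whole step the calculation finds a -48.7 kcal/mol reaction energy at B3LYP-D3(BJ)/def2-SVP in the gas phase, in electronic energy, between the minima at the two ends of the path.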